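Student: What exactly changes between the two sides of this step, atom by atom?

Tutor: Start with the groups on the reacting atoms in `O=[c:5]1[o:1][c:7](-c2cccc(-c3ccccn3)c2)[n:4][s:6]1>>O=[C:5]=[O:1].c1ccc(-c2cccc([C:7]#[N+:4][S-:6])c2)nc1`. C7 carries an aryl group, a benzene ring with a pyridine ring at its meta position, and the pyridine ring is attached through the carbon next to its nitrogen. C5 carries an unlabelled carbonyl oxygen outside the ring.

The step drawn here, read from left to right, is a loss of carbon dioxide from a 1,3,4-oxathiazol-2-one to a nitrile sulfide.

Now take the two sides in turn. The left side is one molecule, `O=[c:5]1[o:1][c:7](-c2cccc(-c3ccccn3)c2)[n:4][s:6]1`, and its five-membered ring runs from C5 through O1, C7, N4 and S6 back to C5. The right side is two molecules: `O=[C:5]=[O:1]`, built from C5, O1 and the carbonyl oxygen, and `[S-:6][N+:4]#[C:7]c1cccc(-c2ccccn2)c1`, an open chain of C7, N4 and S6 with the aryl group on C7.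

Two ring bonds break, C7-O1 and S6-C5. O1 and C5 lie in one fragment, C7 and S6 in the other, and each of these two bonds runs between the fragments. That opens the five-membered ring at two places, and S6 becomes the end atom of the chain. No pair of atoms that was apart on the left is joined on the right. C5-O1 rises to a double bond, which gives C5 a double bond to each of its two oxygens. C7-N4 rises to a triple bond. The left side is drawn without formal charges. On the right, N4 carries a formal plus charge and S6 a formal minus charge.

The class is one in which one molecule becomes two; both reaction energies are taken between the separate, relaxed molecules of the two sides, the reactant side's energy being taken off the product side's; the level is B3LYP-D3(BJ)/def2-SVP in the gas phase, for geometries and harmonic frequencies too; 298.15 K, every species an ideal gas at 1 atm. The correction of this step is -14.3 kcal/mol: its reaction energy is 14.9 kcal/mol in electronic energy and 0.6 kcal/mol in free energy. The entropy term alone comes to -13.0 kcal/mol: two molecules move and turn freely where one did, and what was vibration is now free motion; the remaining -1.3 kcal/mol of the correction comes from zero-point energy and thermal enthalpy. Class aside, over 8,144 computed steps in which one molecule becomes two, none larger than 24 non-hydrogen atoms, around a median of -15.1 kcal/mol, four in five of the corrections lie from -17.1 kcal/mol to -13.3 kcal/mol; so a step of no known class is estimated by its electronic reaction energy less 15.1 kcal/mol, with 2.0 kcal/mol as the margin. The margin is too narrow for some kinds of splitting, though, which take off about 18 kcal/mol. For the 261 steps counted in this class alone the correction has a median of -14.0 kcal/mol and spans -14.4 kcal/mol to -13.8 kcal/mol in four cases of five; this step lies inside that range. The reaction energy in free energy of a further step of this class is estimated by its electronic reaction energy less 14.0 kcal/mol, the margin being 0.4 kcal/mol, that range's farthest reach from its median; the two margins come from how far the corrections scatter; the error of the level itself is in neither. Worked on this step, the rule by the count of molecules gives -0.2 kcal/mol; computed: 0.6 kcal/mol; 0.8 kcal/mol apart, inside the count's margin of 2.0 kcal/mol. By the class's rule the estimate is 14.9 kcal/mol less 14.0 kcal/mol, or 0.9 kcal/mol: a gap of 0.3 kcal/mol to the computed 0.6 kcal/mol, inside that rule's margin of 0.4 kcal/mol; on this step the class's rule is the closer of the two.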